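In `C/[N:9]=[C:4](\C)[O:1][C:2](=O)c1cccc([N+](=O)[O-])c1>>C[N:9]([C:4](C)=[O:1])[C:2](=O)c1cccc([N+](=O)[O-])c1`, the nitrogen N9 carries a methyl group, the carbon C4 carries a second methyl group, and the oxygen O1 carries an aroyl group through its carbonyl carbon C2, whose benzene ring has a nitro group in the meta position. The step drawn here, read from left to right, is a Mumm rearrangement. The reactant is an isoimide: C4 is double-bonded to N9 and single-bonded to O1, and O1 links C4 to C2. The product is an imide: N9 is its central atom, joined by single bonds to the acetyl carbon C4 and to the aroyl carbon C2. The two molecules are isomers, built from the same atoms. At C2, N9-C2 forms and O1-C2 breaks, and both N9 and O1 are bonded to C4 as drawn. The nitrogen N9 starts with two bonded heavy neighbours, C4 and its methyl carbon, and ends with three, C2 being the new one. The oxygen O1 starts with two bonded neighbours, C4 and C2, and ends with C4 alone. In the drawing, C4-O1 rises to a double bond, which makes O1 the carbonyl oxygen of the acetyl group. C4-N9 drops to a single bond, and the imine unit of the reactant is gone from the product. The two reaction energies told here are taken between the reactant and the product, each at its lowest located minimum, as the product side's energy less the reactant side's; throughout this class one molecule becomes another; the level is B3LYP-D3(BJ)/def2-SVP in the gas phase, for geometries and harmonic frequencies too; each species counts as an ideal gas at 1 atm, 298.15 K. The electronic reaction energy of this step, -14.7 kcal/mol, becomes -13.3 kcal/mol in free energy: the correction amounts to +1.4 kcal/mol. The entropy term alone comes to +0.9 kcal/mol: as many molecules leave as entered, and what changes is mostly vibration; zero-point energy and thermal enthalpy make up the other +0.5 kcal/mol of the correction. Over 14,077 computed steps of every class in which one molecule becomes another (up to 26 non-hydrogen atoms), the correction has a median of 0.0 kcal/mol, and four in five lie between -1.7 kcal/mol and +2.8 kcal/mol; so a step of no known class is estimated by its electronic reaction energy unchanged, with 2.8 kcal/mol as the margin. Narrowed to this class (147 counted steps) the median correction is +1.7 kcal/mol and four in five fall between +1.0 kcal/mol and +2.3 kcal/mol; this step's own correction lies inside that range. To estimate the reaction energy in free energy of a further step of this class, add 1.7 kcal/mol to its electronic reaction energy and allow 0.7 kcal/mol, as far as that range reaches from the median; such a margin covers the correction alone and says nothing of how accurate either reaction energy is. Worked on this step, the rule by the count of molecules keeps -14.7 kcal/mol; computed: -13.3 kcal/mol; 1.4 kcal/mol apart, inside the count's margin of 2.8 kcal/mol. The class's rule, worked likewise: -14.7 kcal/mol plus 1.7 kcal/mol gives -13.0 kcal/mol, 0.3 kcal/mol from the computed -13.3 kcal/mol, inside the class's margin of 0.7 kcal/mol; of the two the class's rule lands nearer.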